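`CC(C)/[CH:7]=[S+:6]/[O-:8].COC(=O)[CH:3]=[CH2:5]>>COC(=O)[C@H:3]1[C@H:7](C(C)C)[S:6][O:8][CH2:5]1`

`CC(C)/[CH:7]=[S+:6]/[O-:8].C[CH:3]=[CH2:5]>>CC(C)[C@H:7]1[S:6][O:8][CH2:5][C@@H:3]1C`

Read from left to right, both reactions drawn here are of one class: each is a 1,3-dipolar cycloaddition of a sulfine (a thiocarbonyl oxide) to an alkene.

One group separates the two structures: the substituent on C3 of the alkene is a methoxycarbonyl group in the methoxycarbonyl member and a methyl group in the methyl member. The alkene is methyl acrylate in the methoxycarbonyl member and propene in the methyl member. The other partner is identical in both reactions: a sulfine whose carbon, C7, carries one hydrogen and an isopropyl group and is double-bonded to S6. S6 bears the formal positive charge, and O8, attached to S6, bears the formal negative charge. In the alkene, C3 is double-bonded to C5, a methylene end. In both reactions two bonds form: C7-C3 and O8-C5. C7-S6 drops to a single bond, and C3-C5 drops to a single bond; as drawn, no pair of bonded atoms is parted. The varied group stands directly on C3, a reacting atom. Each product is a neutral, saturated five-membered ring running C3, C7, S6, O8, C5, with sulfur and oxygen adjacent. In that ring, C7 holds the isopropyl group, C3 holds the varied group, and C5 is a methylene. C3 and C7 are stereocentres in both products.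

The level and the medium stay the same throughout: B3LYP-D3(BJ)/def2-SVP, in the gas phase; a barrier means, for both members, the height above the separated molecules; no lower barrier is named where the two lie within 1.0 kcal/mol; one set of geometries, from B3LYP-D3(BJ)/def2-SVP, serves both kinds of energy, and the harmonic frequencies come from there too; for the free energies every molecule counts as an ideal gas at 1 atm and 298.15 K; at the saddle point the two molecules move as one: of two molecules' translation and rotation only one molecule's is left, and the free energy counts that loss where the electronic energy does not. The members are compared by their exo transition states, and the endo ones are left out.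

For the methoxycarbonyl member the barrier in electronic energy is 4.4 kcal/mol, for the methyl member it is 11.6 kcal/mol, a gap of 7.2 kcal/mol with the methoxycarbonyl member as the lower.

In free energy the barrier is 19.3 kcal/mol for the methoxycarbonyl member and 26.1 kcal/mol for the methyl member, a gap of 6.8 kcal/mol with the methoxycarbonyl member as the lower.

Between electronic energy and free energy the two barriers move by +14.9 kcal/mol (the methoxycarbonyl member) and +14.5 kcal/mol (the methyl member): the gap (the methyl member's barrier less the methoxycarbonyl member's) goes from +7.2 kcal/mol to +6.8 kcal/mol and so moves by 0.4 kcal/mol.

Over 436 counted pairs, made of 356 reactions of this class, the sizes of the moves have these medians: 14.8 kcal/mol for a barrier, 0.4 kcal/mol for a gap; for eight of ten gaps the move is 0.8 kcal/mol or less; of the 297 pairs whose gap is called in electronic energy, the order is kept in free energy by 245, turned round by none and too close to call for 52; this pair is among those counted.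

For a further pair of this class, the gap in free energy is usually found within 0.8 kcal/mol of the gap in electronic energy; against a gap's 0.4 kcal/mol, a barrier's own median move is 14.8 kcal/mol: twice as much or more; these numbers are on the change of the kind of energy alone, not on how true the harmonic treatment is.

With 0.4 kcal/mol, the move of this pair's gap lies within the 0.8 kcal/mol that eight of ten keep; the order of the two holds, with the methoxycarbonyl member the lower in electronic energy as in free energy.

How often such an estimate holds was counted on some computed cases of the class; for further cases it may hold less often.

The def2-SVP basis is too small for the bonds of oxidised sulfur. Outside that comparison, on the same geometries, the more reliable ωB97M-V/def2-TZVP gives electronic barriers of 16.5 kcal/mol for the methoxycarbonyl member and 22.5 kcal/mol for the methyl member.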